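Notes to self, structures first: `C[S@@+:4]([CH2:5][CH:6]=[CH2:3])[CH-:7]c1cccc(C#N)c1>>C[S:4][C@@H:7](c1cccc(C#N)c1)[CH2:3][CH:6]=[CH2:5]`. On the left, S4 carries a methyl group, the allyl chain through C5, and C7. S4 has the formal positive charge and C7 the formal negative one. C7 also holds one hydrogen and a phenyl ring with a cyano group meta to C7. In the allyl chain, C5 is the methylene on sulfur, C6 is the middle carbon, and C3 is the terminal methylene of the double bond. On the right, C7 holds the hydrogen, the ring, the sulfur and C3, and S4 keeps its methyl group. The formal charges are gone.

Reading the change off the drawing: C3-C7 forms and C5-S4 breaks. C6-C5 rises to a double bond and C3-C6 drops to a single bond.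

The step drawn here, read from left to right, is a [2,3]-sigmatropic rearrangement of an allylic sulfonium or ammonium ylide.

The saddle point and the minima on both sides were optimised at B3LYP-D3(BJ)/def2-SVP, and every other level in these notes is a single point on those structures. Open questions: how high is the barrier at each level, which way does each shift go, and what becomes of the reaction energy?

For the energies, what follows is electronic energy at B3LYP-D3(BJ)/def2-SVP in the gas phase, with each barrier counted from the reactant at its lowest located minimum, wherever nothing else is named.

Shifts come before the barriers. What does a change of functional on the same basis set do? With B3LYP-D3(BJ)/def2-SVP as the reference, PBE0-D3(BJ)/def2-SVP//B3LYP-D3(BJ)/def2-SVP gives a barrier, counted from the reactant at its lowest located minimum, that is 2.2 kcal/mol higher, in electronic energy in the gas phase. For the next basis set on that functional, with B3LYP-D3(BJ)/def2-SVP as the reference, PBE0-D3(BJ)/def2-TZVP//B3LYP-D3(BJ)/def2-SVP gives a barrier, counted from the reactant at its lowest located minimum, that is 4.0 kcal/mol higher, in electronic energy in the gas phase. Now a third functional on that same basis set: here, with B3LYP-D3(BJ)/def2-SVP as the reference, ωB97M-V/def2-TZVP//B3LYP-D3(BJ)/def2-SVP gives a barrier, counted from the reactant at its lowest located minimum, that is 6.3 kcal/mol higher, in electronic energy in the gas phase. One further functional remains, and it comes with two basis sets. On the first of them, with B3LYP-D3(BJ)/def2-SVP as the reference, ωB97X-D/6-311+G(d,p)//B3LYP-D3(BJ)/def2-SVP gives a barrier, counted from the reactant at its lowest located minimum, that is 4.3 kcal/mol higher, in electronic energy in the gas phase. On the second, with B3LYP-D3(BJ)/def2-SVP as the reference, ωB97X-D/def2-TZVP//B3LYP-D3(BJ)/def2-SVP gives a barrier, counted from the reactant at its lowest located minimum, that is 6.1 kcal/mol higher, in electronic energy in the gas phase.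

Now the barriers themselves, in the same order of levels. For this saddle point, keeping the structures of the saddle point and of the minima on both sides as B3LYP-D3(BJ)/def2-SVP gave them, the barrier in electronic energy above the reactant at its lowest located minimum in the gas phase is 1.4 kcal/mol at B3LYP-D3(BJ)/def2-SVP, 3.6 kcal/mol at PBE0-D3(BJ)/def2-SVP, 5.4 kcal/mol at PBE0-D3(BJ)/def2-TZVP, 7.7 kcal/mol at ωB97M-V/def2-TZVP, 5.7 kcal/mol at ωB97X-D/6-311+G(d,p) and 7.5 kcal/mol at ωB97X-D/def2-TZVP.

Now the energy of the whole step, from the ylide on the left to the neutral sulfide on the right, again with the geometry's own level at the head. The calculation has a reaction energy of -47.7 kcal/mol at B3LYP-D3(BJ)/def2-SVP in the gas phase, in electronic energy, between the reactant and the product, each at its lowest located minimum. Next stands a reaction energy of -48.0 kcal/mol at PBE0-D3(BJ)/def2-SVP//B3LYP-D3(BJ)/def2-SVP in the gas phase, in electronic energy, between the reactant and the product, each at its lowest located minimum. Then comes a reaction energy of -42.4 kcal/mol at PBE0-D3(BJ)/def2-TZVP//B3LYP-D3(BJ)/def2-SVP in the gas phase, in electronic energy, between the reactant and the product, each at its lowest located minimum. The third functional brings a reaction energy of -47.4 kcal/mol at ωB97M-V/def2-TZVP//B3LYP-D3(BJ)/def2-SVP in the gas phase, in electronic energy, between the reactant and the product, each at its lowest located minimum. The remaining functional has a reaction energy of -52.3 kcal/mol at ωB97X-D/6-311+G(d,p)//B3LYP-D3(BJ)/def2-SVP in the gas phase, in electronic energy, between the reactant and the product, each at its lowest located minimum. Its second basis set closes these notes with a reaction energy of -46.3 kcal/mol at ωB97X-D/def2-TZVP//B3LYP-D3(BJ)/def2-SVP in the gas phase, in electronic energy, between the reactant and the product, each at its lowest located minimum.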